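Notes to self on this pair of cycloaddition paths. Start with the drawings. In `CC[C:7](C(=O)OC)=[N+:1]=[N-:2]` the carbon C7 carries an ethyl group and a methyl ester group, and it is double-bonded to N1, which is double-bonded in turn to the end nitrogen N2. The formal charges sit on the nitrogens: plus on N1, minus on N2. The other molecule, `C1[CH:4]=[CH:8]1`, is cyclopropene: a three-membered ring with the double bond C4-C8, one hydrogen on each of those carbons, and a methylene carbon closing the ring.

The whole change is `CC[C:7](C(=O)OC)=[N+:1]=[N-:2].C1[CH:4]=[CH:8]1>>CC[C@:7]1(C(=O)OC)[N:1]=[N:2][C@@H:8]2C[C@H:4]12`. Two bonds form, C7-C4 and N2-C8, and they close a five-membered ring made of C7, N1, N2, C8 and C4. C7-N1 drops to a single bond. C4-C8 drops to a single bond too and stays in the product as the edge shared by the new ring and the three-membered ring. C7 ends up with four non-hydrogen neighbours: the ethyl group, the ester group, N1 and C4.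

Where is the fork, then? Both paths make the same bonds from the same two molecules. Path 2 ends at `CC[C@:7]1(C(=O)OC)[N:1]=[N:2][C@@H:8]2C[C@@H:4]21` and path 1 at `CC[C@:7]1(C(=O)OC)[N:1]=[N:2][C@H:8]2C[C@H:4]21`. The drawn configurations at C4 and C8 differ: the two products are diastereomers. Both transition states have the ester carbonyl group s-trans to the C7-N1 bond, with the reacting atoms in a ring of five.

From the structures alone, the forecaster reasoned that only the relationship at C7 would separate the paths. The forecaster pictured the ester group syn to the methylene bridge in path 1 and the ethyl group syn to it in path 2. The forecaster reasoned that the electronic effects on C7 would be alike in both paths. The question would then be which group could better tolerate sitting over the cyclopropene ring as the new bond to C4 forms. The forecaster thought that the planar ester group could turn its edge toward the methylene bridge. The forecaster argued that the terminal methyl of the tetrahedral ethyl group would come closer to the methylene hydrogens. The forecaster expected that path 1 would have the lower barrier.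

Unless something else is named, an energy here is an electronic energy at ωB97M-V/def2-TZVP on geometries from B3LYP-D3(BJ)/def2-SVP in the gas phase, and a barrier is counted from the separated molecules. Now the barriers of the two paths. The blind forecast that path 1 would have the lower barrier does not hold: the barrier in electronic energy above the separated molecules at ωB97M-V/def2-TZVP//B3LYP-D3(BJ)/def2-SVP in the gas phase on path 1, 10.3 kcal/mol, and that on path 2, 10.5 kcal/mol, are about the same. Written as a gap, the barrier in electronic energy above the separated molecules at ωB97M-V/def2-TZVP//B3LYP-D3(BJ)/def2-SVP in the gas phase of path 2 and that of path 1 lie 0.2 kcal/mol apart, which counts as about the same. Path 1 and path 2 lie too close to name a winner.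

Next, the two products. The reaction energy in electronic energy between the separate, relaxed molecules of the two sides at ωB97M-V/def2-TZVP//B3LYP-D3(BJ)/def2-SVP in the gas phase on path 1, -58.8 kcal/mol, and that on path 2, -58.9 kcal/mol, are about the same.

Now the transition states themselves. Bond orders are Wiberg bond orders in the IAO basis and charges are IAO charges, at B3LYP-D3(BJ)/def2-SVP. On the position along each path, the transition state is early in both paths. Inside path 2, the two new bonds can be set side by side: at the transition state of path 2, C7-C4 and N2-C8 are about equally far along. Across the two paths, for the new bonds and the four atoms at their ends, the two paths are about the same in the C7-C4 distance, the N2-C8 distance, the charge on C7, the charge on N2, the charge on C4 and the charge on C8, all at the transition state.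

Last comes the level that supplied the geometries: the barrier in electronic energy above the separated molecules at B3LYP-D3(BJ)/def2-SVP in the gas phase on path 1, 6.3 kcal/mol, and that on path 2, 6.9 kcal/mol, are about the same.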